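The question is which bonds change in the step `C=[CH:1][CH:2]=O.N[CH:5]=[CH2:6]>>C=[CH:1][CH:5](N)[CH2:6][CH:2]=O` and what barrier the calculation gives it. One reactant is acrolein: a terminal methylene carbon is double-bonded to C1, C1 carries one hydrogen, and C1 is single-bonded to C2, the carbon of the aldehyde group, which carries one hydrogen and the doubly bonded oxygen. The other reactant is vinylamine: C5 carries the amino group and one hydrogen, and C6, a methylene end, is double-bonded to C5. Both molecules are open chains, and neither holds a charge. A class means here the same pattern of bonds that form, break or change their order, between the same elements; its members are steps of two public data sets, computed anew. Four bonds change in this step, all among C1, C2, C5 and C6. C5-C1 forms, joining the carbon that bears the amino group to the alkene carbon of acrolein. C6-C2 forms, joining the methylene end of vinylamine to the aldehyde carbon. C2-C1 breaks, parting the aldehyde group from the vinyl group of acrolein. C5-C6 drops to a single bond. At the saddle point the reacting atoms form a ring of four atoms: C1, C2, C6 and C5. No hydrogen changes its atom, the amino group remains on C5, and the carbon-oxygen double bond of the aldehyde group and the double bond from C1 to the terminal methylene carbon are drawn on both sides of the reaction. The product, `C=[CH:1][CH:5](N)[CH2:6][CH:2]=O`, is an open chain of five carbons: C5 now bears the amino group, one hydrogen and the vinyl group, and C6 is a methylene group bearing the aldehyde group. Both barriers are electronic energies in the gas phase, counted from the separated molecules, on geometries from B3LYP-D3(BJ)/def2-SVP. 48.1 kcal/mol at M06-2X/def2-TZVP, 48.4 kcal/mol at ωB97M-V/def2-TZVP: this step's barrier moves by +0.3 kcal/mol between the two. That move has a median of +0.1 kcal/mol in its class (189 steps computed alike) and runs from -1.0 kcal/mol to +1.5 kcal/mol in eight of ten: this step lies inside that span. The class's median move, +0.1 kcal/mol, is small: what counts on a next step of this class computed alike is the allowance: the barrier at M06-2X/def2-TZVP with the median added came within 1.4 kcal/mol of the barrier at ωB97M-V/def2-TZVP in eight of ten or more of these steps. For this step the sum is 48.2 kcal/mol and the barrier at ωB97M-V/def2-TZVP 48.4 kcal/mol: 0.2 kcal/mol apart, within the allowance; with nothing added the two barriers lie 0.3 kcal/mol apart; this step is itself among the 189 steps counted.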